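`C[S@:1](=O)[O:4][CH2:7][CH:8]=[CH2:9]`

Ring of the reacting atoms at the saddle point: five atoms, S1, O4, C7, C8 and C9, in the reaction `C[S@:1](=O)[O:4][CH2:7][CH:8]=[CH2:9]>>C[S@@:1](=O)([CH2:9][CH:8]=[CH2:7])=[O:4]`. The step drawn here, read from left to right, is a [2,3] rearrangement of an allyl sulfinate to an allyl sulfone. In the reactant, S1 carries a methyl group, a terminal double-bonded oxygen and O4. O4 is the single-bonded link from S1 to the methylene carbon C7. C7 is attached to C8, which bears one hydrogen and is double-bonded to C9, a terminal methylene carbon. C9-S1 forms, joining the sulfur to that terminal alkene carbon, and C7-O4 breaks. C9-C8 drops to a single bond, while C8-C7 rises to a double bond and O4-S1 rises to a double bond. In the product, S1 bears the allyl chain through C9 beside two double-bonded oxygens, and C7 is the terminal methylene carbon. The two barriers are taken from the reactant at its lowest located minimum; one level serves throughout, B3LYP-D3(BJ)/def2-SVP in the gas phase, for geometries and harmonic frequencies too; in this class one molecule passes through the saddle point. A barrier with zero-point energy is the electronic barrier plus the change in the energy that vibrations retain at absolute zero. A correction of -1.0 kcal/mol leads from this step's barrier of 35.6 kcal/mol in electronic energy to 34.6 kcal/mol with zero-point energy. Four in five of 48 counted steps of the class show a correction from -1.4 kcal/mol to -0.9 kcal/mol, median -1.1 kcal/mol; this step's correction lies inside that range. To estimate a further step of this class, take 1.1 kcal/mol off its electronic barrier and expect to be within 0.3 kcal/mol, as for at least four in five counted steps. Checked on this step itself: 34.5 kcal/mol from the rule, 34.6 kcal/mol from the calculation, a distance of 0.1 kcal/mol, inside the margin.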